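The groups on and next to the reacting atoms can be read off the reaction as drawn: `COC[C:7](=[C:8]=[O:5])[C:6](C)=[O:9].C[C:3]#[C:1]C>>COC[c:7]1[c:8](=[O:5])[c:1](C)[c:3](C)[o:9][c:6]1C`. In `COC[C:7](=[C:8]=[O:5])[C:6](C)=[O:9]`, C7 carries a methoxymethyl group and an acetyl group. The carbonyl carbon of that acetyl group is C6, which bears a methyl group, and its oxygen is O9. C7 is also doubly bonded to C8, the ketene carbon, which in turn is doubly bonded to O5. The methoxymethyl group is joined to C7 through its methylene carbon, and its ether oxygen stands two bonds from C7. In `C[C:3]#[C:1]C`, C3 and C1 are joined by a triple bond, and each of them bears one methyl group. The step drawn here, read from left to right, is a [4+2] cycloaddition of an alpha-oxoketene with an alkyne to a 4H-pyran-4-one.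

The alpha-oxoketene offers the chain O9, C6, C7, C8, and the two alkyne carbons span its ends. C8 carries nothing beyond C7 and O5, and O9 carries nothing beyond C6. Two bonds form: O9-C3 joins the acetyl oxygen to one alkyne carbon, and C8-C1 joins the ketene carbon to the other. No bond breaks as drawn, and no hydrogen atom moves. The product `COC[c:7]1[c:6](C)[o:9][c:3](C)[c:1](C)[c:8]1=[O:5]` has a six-membered ring, which runs through C7, C8, C1, C3, O9 and C6. O9-C6 drops to a single bond. C7-C8 drops to a single bond. C6-C7 rises to a double bond. C3-C1, a triple bond in the alkyne, is drawn as a double bond in the ring. O5 stays on C8 as the carbonyl oxygen of the product. Every substituent stays on its atom: the methoxymethyl group on C7, and one methyl group each on C6, C3 and C1. In the ring, C7 stands between C6 and C8, and the ring oxygen O9 stands between C6 and C3. C1 stands next to the carbonyl carbon C8, and C3 stands next to the ring oxygen O9.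

A bond's progress is the share made of its change in Wiberg bond order from end to end of the path; the energies, electronic, in the gas phase, at B3LYP-D3(BJ)/def2-SVP, count from the complex of the two partners. The barrier comes to 20.5 kcal/mol, the reaction energy to -56.2 kcal/mol. The saddle point has O9-C3 at 2.39 Å (bond order 0.10) and C8-C1 at 1.89 Å (bond order 0.46). 26%: so far, on the mean, the two forming bonds have come at the saddle point; over 244 steps of the class, computed alike, the median is 24%, and the middle eight tenths run from 15% to 27%: this step lies at the upper edge of that span, within a point of its end. Up to a reaction energy of -58.4 kcal/mol, their median, these steps make up the more downhill half, with saddle points at a median of 23%; the other half at 25%: in this class the bonds have come less far at the saddle points of the more downhill steps; this step is of the less downhill half. Its class beside two others computed alike, in the order of their median reaction energies; each gives that median and the median of how far the bonds have come at the saddle points: this step's class, 244 steps: -58.4 kcal/mol, 24%; a ring closure of an alpha-diazoimine to a 1,2,3-triazole, 70 steps: -21.4 kcal/mol, 20%; an uncatalysed transfer of two hydrogens from an alcohol to a carbonyl group, 93 steps: +5.8 kcal/mol, 51%. In 0 of every 100 steps of this step's class the bond that stands in O9-C3's place is further along at the saddle point than the one in C8-C1's, in 67 the other way round; in 33 the two are level or no call can be made; in this step C8-C1 is the further along. On a next step of this step's class allow for 9 points to either side of the class's median: eight of ten or more of its steps lie within that; less far the more downhill that next step is.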